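If I swap the radical that adds to this alkene, what happens to the barrier? The numbers come from OrbMol v2, a neural network potential.

Begin with the two reactions as drawn: `CN1CCN(C(=O)c2ccc(Nc3nc(N[C@@H]4CCCN(C(=O)[CH:7]=[CH2:1])C4)c4nc[nH]c4n3)cc2)CC1.C[N:2](C)[CH2:9]>>CN1CCN(C(=O)c2ccc(Nc3nc(N[C@@H]4CCCN(C(=O)[CH:7][CH2:1][CH2:9][N:2](C)C)C4)c4nc[nH]c4n3)cc2)CC1` and `CN1CCN(C(=O)c2ccc(Nc3nc(N[C@H]4CCCN(C(=O)[CH:7]=[CH2:1])C4)c4nc[nH]c4n3)cc2)CC1.F[C:9](F)F>>CN1CCN(C(=O)c2ccc(Nc3nc(N[C@H]4CCCN(C(=O)[CH:7][CH2:1][C:9](F)(F)F)C4)c4nc[nH]c4n3)cc2)CC1`. In both, C1 is the methylene end of the alkene, C7 is its inner carbon, and C7 bears the amide carbonyl. The radical centre of the partner is C9. In the dimethylaminomethyl radical, C9 is a methylene carbon on N2, and N2 carries two methyl groups. In the trifluoromethyl radical, C9 carries three fluorines. The swap therefore sits on C9 and its neighbours. The drawings differ in one other place: the stereocentre on the six-membered ring has opposite configurations in the two substrates. These are mirror images, and the hand drawn is arbitrary: both radicals are achiral, and either enantiomer can undergo either reaction. In both reactions C1-C9 forms and C1-C7 drops to a single bond, with the radical left on C7.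

The forecaster reasoned that the nitrogen lone pair would stabilise the dimethylaminomethyl radical and that this nucleophilic radical would be polarity-matched to the alkene. Addition would sacrifice that stabilisation. The trifluoromethyl radical should be mismatched, but the forecaster judged that this would cost little. The forecaster expected its strong new bond and large driving force to outweigh the polar matching and give it the lower barrier.

For the energies, the scale is gas-phase electronic energy, and a barrier counts from the separated molecules, save where noted. The blind forecast that the trifluoromethyl radical member would have the lower barrier does not hold: the barrier for the trifluoromethyl radical member, 0.6 kcal/mol, is higher than that for the dimethylaminomethyl radical member, -7.1 kcal/mol. Each barrier comes from one starting conformer only. On the size of the gap, the blind forecast of 4.0 kcal/mol for the gap by which the trifluoromethyl radical member would lie below the other, came out 11.7 kcal/mol too large. Setting the two members side by side, the barrier of the dimethylaminomethyl radical member lies 7.7 kcal/mol below that of the trifluoromethyl radical member. One correction fitted to DFT is in the numbers, the separated reactants raised by four tenths of a kcal/mol.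

Now take each transition state. The bond to ask about is C1-C9, the new bond in both members. C1-C9 at the transition state of the trifluoromethyl radical member, 2.38 Å, is longer than that bond at the transition state of the dimethylaminomethyl radical member, 2.24 Å. For the step as a whole, the reaction energy between the separate, relaxed molecules of the two sides for the trifluoromethyl radical member, -41.0 kcal/mol, is lower than that for the dimethylaminomethyl radical member, -26.8 kcal/mol.

Does the barrier go along with the forming distance at the transition state here?

In this pair the lower barrier goes with the shorter C1-C9 distance at the transition state. The potential mimics ωB97M-V/def2-TZVPD.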